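`[Cu:5]<-1(<-[CH:3](CN2C[C@H]3CCCc4c3c(c(cc4)Cl)CC2)=[CH2:1]1)(<-[P:4](C)(C)C)[B:2]1OCCO1`

The Cu5-P4 bond, the ring that holds B2 between its two oxygens, and the chlorinated fused ring system with its tertiary amine all stand on both sides of this step. You asked what the copper does to the alkene, and those parts can be set aside before we look at what moves. Here is the step: `[Cu:5]<-1(<-[CH:3](CN2C[C@H]3CCCc4c3c(c(cc4)Cl)CC2)=[CH2:1]1)(<-[P:4](C)(C)C)[B:2]1OCCO1>>[Cu:5]([C@@H:3]([CH2:1][B:2]1OCCO1)CN1CCc2c(Cl)ccc3CCC[C@@H](c23)C1)<-[P:4](C)(C)C`. An arrow marks a ligand atom that lends electrons to the metal, and neighbouring carbons with arrows are held side-on as one unit. Read the start with that in hand. The ligands on Cu5 at the start include trimethylphosphine and a boryl group. The remaining partner is the alkene C3-C1. C1 is its terminal methylene, and C3 carries the methylene group that leads to the tertiary amine. The step is an insertion of an alkene into a copper-boron bond that leaves copper on the inner carbon. By the drawing, C1-B2 forms, and Cu5-B2 and Cu5-C1 break. On the end side of the drawing, C3 holds Cu5 by a single bond and has become a stereocentre, while C1 carries the boronate ester. The source of both energies and geometries is OrbMol v2, which is a neural network potential; OrbMol v2 was fitted to ωB97M-V/def2-TZVPD, and a small network trained at that level on like steps corrected geometries and energies alike. Some matters the drawing leaves open come first.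

What spin did the complex carry? The complex was treated as a singlet throughout. Could copper end up on the terminal carbon instead? The drawing set the direction of addition, the calculation did not choose it, and the direction with Cu5 on C1 is not told here. Did the chloroarene or the amine get a turn as the reacting group? No other reactive group of the molecule was tested.

Now the shape, point by point. Does boron leave copper early? In the starting form Cu5-B2 is 2.04 Å, at the top of the barrier 2.05 Å. What does C1 do on the way? Cu5-C1 passes from 2.02 Å through 1.97 Å at the top of the barrier to 2.82 Å. Does C3 keep its hold on the metal? Cu5-C3 stands at 2.02 Å at the top of the barrier, against 2.10 Å in the starting form and 1.95 Å in the final form. Does the alkene still look like an alkene at the saddle point? At the top of the barrier C3-C1 is 1.47 Å; it is 1.38 Å in the starting form and 1.55 Å in the final form. Does the phosphine keep its place? In the starting form Cu5-P4 is 2.23 Å, at the top of the barrier 2.16 Å, in the final form 2.20 Å. How far has the new bond come at the transition state? No length is given for C1-B2 at the saddle, where the method is less sure. And once the step is over? C1-B2 is 1.56 Å in the final form.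

What does the climb cost? Counting starts at the starting form, in gas-phase electronic energy. The path crosses a saddle point 18.8 kcal/mol above the start. A single initial conformer underlies the barrier. And where does the path finish? The step ends 17.4 kcal/mol below its start. Seen from the final form, the same path presents a barrier that comes to 36.2 kcal/mol for the way back.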